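What do the drawn structures say before any energy is asked for? In `c1coc(/[CH:9]=[CH:5]\[O:1][CH2:6][CH:4]=[CH2:7])c1` a furan ring, five atoms as drawn, sits on C9. C9 is doubly bonded to C5, and C5 carries the ether oxygen O1. On the other side of O1 comes the methylene carbon C6, then C4, then the terminal methylene C7. In the product `c1coc([C@H:9]([CH2:7][CH:4]=[CH2:6])[CH:5]=[O:1])c1` the furan ring still stands on C9, which now also bears the aldehyde carbon C5 and the allyl chain through C7. One bond forms and one bond breaks. C9-C7 forms. O1-C6 breaks. C5-O1 rises to a double bond and C6-C4 rises to a double bond. C9-C5 drops to a single bond, and C4-C7 drops to a single bond. At the saddle point the reacting atoms form a ring of six atoms, in a chair shape.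

What would one say about the energies from this alone? The forecaster reasoned that the furan ring on C9 could spread out the radical-like character developing there, and it reasoned that this should bring the barrier below that of an unsubstituted ether. For the reaction energy, the forecaster argued that the new carbonyl double bond should make the step release energy. It thought that giving up the conjugation between furan ring and enol ether would take a little of that release away.

Which number is meant by the barrier has to be fixed now: unless something else is named, an energy here is an electronic energy at ωB97M-V/def2-TZVP on geometries from B3LYP-D3(BJ)/def2-SVP in the gas phase, and a barrier is counted from the reactant at its lowest located minimum. For this saddle point the calculation gives a barrier of 31.6 kcal/mol in electronic energy above the reactant at its lowest located minimum at ωB97M-V/def2-TZVP//B3LYP-D3(BJ)/def2-SVP in the gas phase. The blind forecast of 26.0 kcal/mol for the barrier in electronic energy above the reactant at its lowest located minimum at ωB97M-V/def2-TZVP//B3LYP-D3(BJ)/def2-SVP in the gas phase was 5.6 kcal/mol too low. For the two ends of the step the computed result is a reaction energy of -14.4 kcal/mol in electronic energy between the separate, relaxed molecules of the two sides at ωB97M-V/def2-TZVP//B3LYP-D3(BJ)/def2-SVP in the gas phase. On that quantity, the blind forecast of -16.0 kcal/mol for the reaction energy in electronic energy between the separate, relaxed molecules of the two sides at ωB97M-V/def2-TZVP//B3LYP-D3(BJ)/def2-SVP in the gas phase was 1.6 kcal/mol too low, which counts as a hit.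

From where else can the count start? Following the path back from the saddle point, one finds a barrier of 31.6 kcal/mol in electronic energy above the minimum at the reactant end of the path at ωB97M-V/def2-TZVP//B3LYP-D3(BJ)/def2-SVP in the gas phase.

What does a change of level do on the same geometries? Side by side, with the saddle point and the minima on both sides kept as optimised at B3LYP-D3(BJ)/def2-SVP, the barrier in electronic energy above the reactant at its lowest located minimum in the gas phase comes to 24.8 kcal/mol at B3LYP-D3(BJ)/def2-SVP, 23.2 kcal/mol at B3LYP-D3(BJ)/6-31G(d), 30.5 kcal/mol at ωB97X-D/6-311+G(d,p), 32.4 kcal/mol at ωB97X-D/def2-SVP and 31.6 kcal/mol at ωB97M-V/def2-TZVP. Against the geometry's own level, in electronic energy in the gas phase, the change from B3LYP-D3(BJ)/def2-SVP to B3LYP-D3(BJ)/6-31G(d)//B3LYP-D3(BJ)/def2-SVP lowers the barrier, counted from the reactant at its lowest located minimum, by 1.6 kcal/mol. Next, in electronic energy in the gas phase, the change from B3LYP-D3(BJ)/def2-SVP to ωB97X-D/6-311+G(d,p)//B3LYP-D3(BJ)/def2-SVP raises the barrier, counted from the reactant at its lowest located minimum, by 5.7 kcal/mol. Finally, in electronic energy in the gas phase, the change from B3LYP-D3(BJ)/def2-SVP to ωB97X-D/def2-SVP//B3LYP-D3(BJ)/def2-SVP raises the barrier, counted from the reactant at its lowest located minimum, by 7.6 kcal/mol.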